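`C/[N:1]=[N+:6](\C)[N-:9]c1ccc(Br)cc1.Br[C:7]#[CH:4]`

Which bonds have to be made, and which have to change, among N1, N6, N9, C4 and C7 in `C/[N:1]=[N+:6](\C)[N-:9]c1ccc(Br)cc1.Br[C:7]#[CH:4]>>C[N:1]1[N:6](C)[N:9](c2ccc(Br)cc2)[CH:4]=[C:7]1Br`?

The step drawn here, read from left to right, is a 1,3-dipolar cycloaddition of an azimine to an alkyne.

What does the azimine bring? `C/[N:1]=[N+:6](\C)[N-:9]c1ccc(Br)cc1` is a chain of three nitrogen atoms, N1, N6 and N9. N1 carries a methyl group and is drawn with a double bond to N6. N6 carries a second methyl group and the positive formal charge. N9 is joined to N6 by a single bond, carries the negative formal charge and bears a para-bromophenyl group.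

What does the alkyne bring? `[CH:4]#[C:7]Br` is bromoacetylene: two carbon atoms joined by a triple bond, with the bromine atom on C7 and a hydrogen atom on C4.

Which atoms are joined? The two ends of the nitrogen chain take up the two alkyne carbons. N1-C7 forms, between the methyl-bearing end and the bromine-bearing carbon. N9-C4 forms, between the aryl-bearing end and the hydrogen-bearing carbon. Two bonds form, and none is drawn as breaking.

Which existing bonds change? N1-N6 drops to a single bond. C7-C4 changes from a triple bond to a double bond. N6-N9 is drawn as a single bond on both sides of the arrow.

What do the reacting atoms make at the saddle point? There, N1, N6, N9, C4 and C7 form a ring of five atoms.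

What is new in `C[N:1]1[C:7](Br)=[CH:4][N:9](c2ccc(Br)cc2)[N:6]1C`? It holds a five-membered ring of three nitrogen atoms and two carbon atoms, with a double bond between C4 and C7, and it is drawn with no formal charges.

The geometries come from B3LYP-D3(BJ)/def2-SVP; the barriers, electronic energies in the gas phase, count from the separated molecules.

-1.5 kcal/mol: by so much this step's barrier moves from M06-2X/def2-TZVP, 16.6 kcal/mol, to ωB97M-V/def2-TZVP, 15.1 kcal/mol.

That move has a median of -0.9 kcal/mol in its class (255 steps computed alike) and runs from -1.7 kcal/mol to -0.2 kcal/mol in eight of ten: this step lies inside that span.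

In eight of ten or more of these steps the class's median, added to the barrier at M06-2X/def2-TZVP, gave the barrier at ωB97M-V/def2-TZVP to within 0.8 kcal/mol: on a next step of the class computed alike allow for that much.

On this step itself 16.6 kcal/mol with the median added gives 15.7 kcal/mol, 0.6 kcal/mol from the 15.1 kcal/mol at ωB97M-V/def2-TZVP: within that allowance.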